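`COC(=O)C[N:7]=[N+:3]=[N-:9].FC(F)[C:2]#[CH:4]`

Two bonds have to be made, N7-C2 and N9-C4, in `COC(=O)C[N:7]=[N+:3]=[N-:9].FC(F)[C:2]#[CH:4]>>COC(=O)C[n:7]1[n:3][n:9][cH:4][c:2]1C(F)F`. No bond is drawn as breaking: N3 stays joined to N7 and to N9, and C2 stays joined to C4.

As drawn, from left to right, this step is a 1,3-dipolar cycloaddition of an azide to an alkyne.

Take the left side atom by atom. The azide is a chain of three nitrogens, N7, N3 and N9, with a formal plus charge on N3 and a formal minus charge on N9. N7 carries a methylene group, and that methylene is joined to the carbonyl carbon of a methyl ester. The alkyne has its triple bond between C2 and C4. C2 carries the difluoromethyl group and C4 carries a hydrogen.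

On the right, N7 has C2 as a new neighbour and N9 has C4, while N3 stands between N7 and N9. The ring on the right has five members. The difluoromethyl group therefore stands on the ring carbon next to the nitrogen that bears the ester side chain, and the hydrogen stands on the ring carbon next to N9.

Unless something else is named, an energy here is an electronic energy at B3LYP-D3(BJ)/def2-SVP in the gas phase, and a barrier is counted from the complex of the two partners. In the same way, by bond order is meant the Wiberg bond order in the IAO basis. Look at N7 and C2, and at N9 and C4: 2% of the way along the stretch of the path in which the bonds change the electronic energy at B3LYP-D3(BJ)/def2-SVP in the gas phase lies 8.4 kcal/mol above the complex of the two partners; N7-C2 measures 2.44 Å (bond order 0.08), N9-C4 measures 2.54 Å (0.07).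

Where does the transition state lie? 31% of the stretch of the path in which the bonds change lies before the transition state.

How high does it stand? The calculation puts the climb at a 15.3 kcal/mol barrier in electronic energy above the complex of the two partners at B3LYP-D3(BJ)/def2-SVP in the gas phase, with an 18.3 kcal/mol barrier in electronic energy above the complex of the two partners at ωB97M-V/def2-TZVP//B3LYP-D3(BJ)/def2-SVP in the gas phase beside it.

How far have the two forming bonds come at that saddle point? Early or late is judged here by the bond orders: on average the two forming bonds have come 22% of their way at the transition state (early under 40%, late over 60%), which makes it early; the place on the way, in per cent of the stretch, is a second measure.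

Do N7-C2 and N9-C4 change together or one after the other? Along the path N7-C2 and N9-C4 change together. Along the path the bonds change in one stage. N7-C2 reaches half of its change at 55% of the stretch of the path in which the bonds change, and N9-C4 reaches half of its change at 55% of that stretch.

Look again at N7-C2 and N9-C4: 51% of the way along the stretch of the path in which the bonds change the electronic energy at B3LYP-D3(BJ)/def2-SVP in the gas phase lies 7.8 kcal/mol above the complex of the two partners; N7-C2 measures 1.94 Å (bond order 0.56), N9-C4 measures 1.95 Å (0.61).

The path goes on beyond the point at 51% of that stretch: the energy there is still 79.5 kcal/mol above the minimum at the product end of the path. The calculation gives a reaction energy of -71.7 kcal/mol in electronic energy between the minima at the two ends of the path at B3LYP-D3(BJ)/def2-SVP in the gas phase.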